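Let me look at what is drawn. `C[Si](C)(C)C[N:7]=[N+:6]=[N-:2].C/[CH:8]=[CH:5]\C=O>>C[Si](C)(C)C[N:7]1[N:6]=[N:2][C@H:8](C)[C@@H:5]1C=O` Here N7 carries a methylene group, and that methylene carries a silicon atom with three methyl groups. On the partner, C8 bears a methyl group, C5 bears the carbonyl group, and C5-C8 is the double bond.

Now the other reaction. `C[Si](C)(C)[N:7]=[N+:6]=[N-:2].C/[CH:8]=[CH:5]\C=O>>C[Si](C)(C)[N:7]1[N:6]=[N:2][C@@H:8](C)[C@H:5]1C=O` The partner is the same. The one change sits on N7. In this drawing the silicon stands directly on N7, and the methylene is gone. N7 is a reacting atom: it gains a bond to C5. So the varied group sits on an atom that gains a bond, in both reactions. The silicon is bonded to that atom in one reaction and has the methylene between them in the other.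

I read on from the drawings. N7-C5 forms. N2-C8 forms. A ring of five atoms closes: N7, N6, N2, C8, C5. C5-C8 drops to a single bond, and N7-N6 drops to a single bond.

Two questions stay open for me. What does putting the methylene between silicon and N7 do to the barrier? And what does it do at the transition state, bond by bond?

I start with the barrier. Here the level is ωB97M-V/def2-TZVP//B3LYP-D3(BJ)/def2-SVP in the gas phase, energies are told in electronic energy and a barrier is measured from the separated molecules, save where something else is named. For this pair, from the trimethylsilyl member to the (trimethylsilyl)methyl member the barrier in electronic energy above the separated molecules at ωB97M-V/def2-TZVP//B3LYP-D3(BJ)/def2-SVP in the gas phase goes down by 3.1 kcal/mol, from 20.2 kcal/mol to 17.1 kcal/mol.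

Now the transition states. At each one the reacting atoms form a ring of five atoms. The change sits on N7. The bond to ask about now is N7-C5. How far has it come in each member? Then comes N2-C8, at the other end of the nitrogen chain, on the carbon with the methyl group. How far has that bond come? And how evenly do the two new bonds grow? I need a measure for these questions. The bond orders are of Wiberg's kind, in the IAO basis, at B3LYP-D3(BJ)/def2-SVP. Side by side, the two members are about the same in the mean share of their change in bond order that the two forming bonds have made, the share of its change in bond order that N7-C5 has made, the share of its change in bond order that N2-C8 has made and the synchronicity, all at the transition state. I take that as the finding and move on.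

Where does each step end? Each product holds the five-membered ring, with its own group on N7. I compare the two ends of the path. The reaction energy in electronic energy between the separate, relaxed molecules of the two sides at ωB97M-V/def2-TZVP//B3LYP-D3(BJ)/def2-SVP in the gas phase for the trimethylsilyl member, -22.7 kcal/mol, is higher than that for the (trimethylsilyl)methyl member, -31.4 kcal/mol.

One more look at the two barriers remains. The barrier in electronic energy above the separated molecules at B3LYP-D3(BJ)/def2-SVP in the gas phase for the trimethylsilyl member, 14.4 kcal/mol, is higher than that for the (trimethylsilyl)methyl member, 11.3 kcal/mol.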